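Here is the job, `C/[CH:6]=[S+:1]/[O-:5].CC(C)C(=O)[CH:9]=[CH2:7]>>CC(C)C(=O)[C@H:9]1[O:5][S:1][C@H:6](C)[CH2:7]1`: C6-C7 and O5-C9 have to be made, while C6-S1 and C7-C9 each drop to a single bond. As drawn, nothing has to be cut outright and no atom leaves, so every atom of both starting materials ends up in the product.

Take the starting materials in turn. `C/[CH:6]=[S+:1]/[O-:5]` is a small three-atom unit, with C6, S1 and O5 in a row, a methyl group and a hydrogen on C6, a double bond between C6 and S1, a formal plus charge on S1 and a formal minus charge on O5. `[CH2:7]=[CH:9]C(=O)C(C)C` is a vinyl ketone: the terminal methylene carbon C7 is double-bonded to C9, C9 bears one hydrogen and the carbonyl group, and the carbonyl carbon carries an isopropyl group.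

The ends of the three-atom unit are C6 and O5, and the ends of the double bond are C7 and C9, so four ends have to meet. There are two ways of pairing them, and the drawing takes the one that puts C6 on C7 and O5 on C9. The carbonyl group stays outside the new ring, drawn the same on both sides.

Walk round the ring in `CC(C)C(=O)[C@@H:9]1[CH2:7][C@@H:6](C)[S:1][O:5]1`: C9, O5, S1, C6, C7 and back to C9, five atoms, with sulfur and oxygen next to each other. C6 keeps its methyl group and C9 keeps its acyl side chain, both are now stereocentres, and C7 has become a ring methylene group between them. S1 and O5 each carry two single bonds in the product, and the formal charges of the starting unit are gone. As drawn, S1-O5 is a single bond on both sides.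

The saddle point of this step is exo, with the carbonyl group s-cis to the reacting C7-C9 double bond, and there the reacting atoms form a ring of five atoms. How much energy does it take to get there?

Each number in a solvent rests on single points at the gas-phase geometries, in electronic energy at B3LYP-D3(BJ)/def2-SVP, and is set against the gas phase; the barrier is counted from the complex of the two partners; up to 0.5 kcal/mol counts as about the same. For this step the calculation finds a barrier of 13.9 kcal/mol in the gas phase. Acetonitrile lowers the barrier by 0.4 kcal/mol in the conductor-like model and lowers it by 1.3 kcal/mol in SMD: the first counts as about the same as in the gas phase. Toluene lowers the barrier by 0.2 kcal/mol in the conductor-like model and lowers it by 1.0 kcal/mol in SMD: the first counts as about the same as in the gas phase. Acetonitrile and toluene leave the barrier about where the other does, 0.2 kcal/mol apart, both in the conductor-like model. Charges are IAO charges. The labelled atoms are, as drawn, C6, S1 and O5 of the three-atom unit and C7 and C9 of the vinyl group, and at them C6-C7 and O5-C9 form, C6-S1 and C7-C9 drop to a single bond, and S1-O5 is drawn single on both sides. The labelled atoms bear 0.39 e less charge, whatever its sign, at the transition state than at the reactant end of the path. In every 100 steps computed alike whose labelled atoms bear over 0.10 e less charge, signs aside, at the transition state, acetonitrile in the conductor-like model lowers the barrier in 31, raises it in 34 and leaves it about the same in 35: this step belongs to the 35 with about the same barrier; in SMD acetonitrile lowers this step's barrier. B3LYP-D3(BJ)/def2-SVP puts this step's gas-phase barrier too low: on the same geometries ωB97M-V/def2-TZVP gives 21.7 kcal/mol.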